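`C[SiH:2](C)[CH2:4]/[CH:8]=[CH:1]/c1ccccc1`

You have two bonds to deal with today: Si2-C1 has to be made and Si2-C4 has to be broken, and here they are in the reaction as drawn: `C[SiH:2](C)[CH2:4]/[CH:8]=[CH:1]/c1ccccc1>>C[SiH:2](C)[C@@H:1](c1ccccc1)[CH:8]=[CH2:4]`. The step drawn here, read from left to right, is a 1,3-silyl shift of an allylsilane.

What is the molecule on the left? Read it outward from silicon. Si2 carries two methyl groups and one hydrogen, and its fourth bond goes to C4, a methylene carbon. C4 is joined by a single bond to C8, C8 is joined by a double bond to C1, and C1 carries the phenyl group.

And the molecule on the right? Si2 now sits on C1, with its two methyl groups and its hydrogen still in place. C1 holds silicon, the phenyl group, one hydrogen and C8, which makes four different substituents, and the product is drawn as one stereoisomer at that carbon. C8 is joined to C4 by a double bond, and C4 is now a methylene end that carries two hydrogens and no silicon.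

What has to happen along the carbon chain? C4-C8 rises to a double bond, and C8-C1 drops to a single bond. Add the two bonds at silicon and you have the whole account: one bond forms, one bond breaks, and two carbon-carbon bonds change their order. The three carbons stay linked in the same sequence, C4, C8, C1, and each keeps its hydrogens: two on C4, one on C8, one on C1.

What sits at the reacting atoms? At one end of the three-carbon unit stands C4, which bears only hydrogens besides silicon. At the other end stands C1, which bears the phenyl group and one hydrogen. C8, in the middle, bears one hydrogen and no other group. So silicon leaves a carbon with two hydrogens and arrives at the carbon with the phenyl group. That phenyl group stays on C1 throughout: on an alkene carbon in the reactant, on a carbon with four single bonds in the product, where the double bond now lies at the other end of the chain.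

Where, between these two structures, does the energy peak?

Counted from the minimum at the reactant end of the path, the energies are electronic, at B3LYP-D3(BJ)/def2-SVP in the gas phase; how far a bond has come is measured by the share made of its change in Wiberg bond order from end to end of the path. The step has a barrier of 48.1 kcal/mol and a reaction energy of +5.5 kcal/mol. The saddle point in numbers: Si2-C1 2.40 Å (bond order 0.23) and Si2-C4 2.46 Å (bond order 0.18). There the two forming and breaking bonds have come 53% of their way on the mean; in its class, 45 steps computed alike, the median is 52% and eight of ten lie between 50% and 54%: this step lies at the upper edge of that span, within a point of its end. These steps split at their median reaction energy, +4.2 kcal/mol: the less uphill half has its saddle points at a median of 51%, the other half at 53%: in this class the bonds have come less far at the saddle points of the less uphill steps; this step is of the more uphill half. Its class beside two others computed alike, in the order of their median reaction energies; each gives that median and the median of how far the bonds have come at the saddle points: 357 steps of the kind a 1,3-dipolar cycloaddition of a nitrile sulfide to an alkyne: -75.0 kcal/mol, 18%; 210 steps of the kind an electrocyclic ring opening of a cyclobutene: -9.5 kcal/mol, 45%; this step's own class, 45 steps: +4.2 kcal/mol, 52%. Over the steps of this step's class the bond in Si2-C1's place is the further along at the saddle point in 0 of every 100, the one in Si2-C4's place in 100; in 0 the two are level or no call can be made; in this step Si2-C4 is the further along. Eight of ten or more of the steps of this step's class keep within 2 points of its median; allow for as much on a next step of the class; less far the less uphill that next step is.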